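What does the drawing settle, before any energy is asked for? `CCS[C@H]1C[C@@H:5]2[C:1](=O)[O:7][C@H:8]1[CH:6]=[CH:3]2>>O=[C:1]=[O:7].CCS[C@H]1C[CH:5]=[CH:3][CH:6]=[CH:8]1`. On the left, C5 carries the carbonyl carbon C1 and C8 carries the ester oxygen O7, so a two-atom ester bridge spans the carbon ring. C3 and C6 are the alkene carbons between C5 and C8. The ethylthio group stands on none of the reacting atoms: it sits on the ring carbon next to C8, and a methylene group links that carbon to C5.

Two bonds break, C5-C1 and C8-O7. O7-C1 rises to a double bond, C5-C3 and C6-C8 each rise to a double bond, and C3-C6 drops to a single bond. The step drawn here, read from left to right, is a retro-Diels-Alder loss of carbon dioxide from the bicyclic adduct of a 2-pyrone and an alkene.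

A drawing shows which bonds change, but it carries no energy. How high does the saddle point lie, and how far does that number differ from level to level? The saddle point and the minima on both sides were optimised at B3LYP-D3(BJ)/def2-SVP in the gas phase; every other level here is a single point on those geometries. The setting, unless another is named: electronic energy, B3LYP-D3(BJ)/def2-SVP, the gas phase; a barrier is measured from the reactant at its lowest located minimum.

The starting value is a 29.9 kcal/mol barrier in electronic energy above the reactant at its lowest located minimum at B3LYP-D3(BJ)/def2-SVP in the gas phase. What does each other level give, taken one functional after another? The first single point gives a 31.2 kcal/mol barrier in electronic energy above the reactant at its lowest located minimum at B3LYP/def2-SVP//B3LYP-D3(BJ)/def2-SVP in the gas phase. A second brings a 27.4 kcal/mol barrier in electronic energy above the reactant at its lowest located minimum at B3LYP-D3(BJ)/def2-TZVP//B3LYP-D3(BJ)/def2-SVP in the gas phase. With a third comes a 35.3 kcal/mol barrier in electronic energy above the reactant at its lowest located minimum at PBE0-D3(BJ)/def2-SVP//B3LYP-D3(BJ)/def2-SVP in the gas phase. The fourth yields a 35.2 kcal/mol barrier in electronic energy above the reactant at its lowest located minimum at ωB97X-D/def2-TZVP//B3LYP-D3(BJ)/def2-SVP in the gas phase.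

The barrier is one end of the question; where do the separated products lie against the reactant? The step carries a -6.0 kcal/mol reaction energy in electronic energy between the separate, relaxed molecules of the two sides at B3LYP-D3(BJ)/def2-SVP in the gas phase. Beside it stands a -10.1 kcal/mol reaction energy in electronic energy between the separate, relaxed molecules of the two sides at B3LYP/def2-SVP//B3LYP-D3(BJ)/def2-SVP in the gas phase. Then comes a -11.4 kcal/mol reaction energy in electronic energy between the separate, relaxed molecules of the two sides at B3LYP-D3(BJ)/def2-TZVP//B3LYP-D3(BJ)/def2-SVP in the gas phase. The next entry is a 1.4 kcal/mol reaction energy in electronic energy between the separate, relaxed molecules of the two sides at PBE0-D3(BJ)/def2-SVP//B3LYP-D3(BJ)/def2-SVP in the gas phase. The last is a -7.4 kcal/mol reaction energy in electronic energy between the separate, relaxed molecules of the two sides at ωB97X-D/def2-TZVP//B3LYP-D3(BJ)/def2-SVP in the gas phase.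

A careful reader still wants each barrier held against the level at which the geometry was found. How large is each difference, and in which direction, with the levels in the same order? First, set against B3LYP-D3(BJ)/def2-SVP, B3LYP/def2-SVP//B3LYP-D3(BJ)/def2-SVP raises the barrier, counted from the reactant at its lowest located minimum, by 1.3 kcal/mol, both in electronic energy in the gas phase. Next, set against B3LYP-D3(BJ)/def2-SVP, B3LYP-D3(BJ)/def2-TZVP//B3LYP-D3(BJ)/def2-SVP lowers the barrier, counted from the reactant at its lowest located minimum, by 2.5 kcal/mol, both in electronic energy in the gas phase. For the third single point, set against B3LYP-D3(BJ)/def2-SVP, PBE0-D3(BJ)/def2-SVP//B3LYP-D3(BJ)/def2-SVP raises the barrier, counted from the reactant at its lowest located minimum, by 5.4 kcal/mol, both in electronic energy in the gas phase. And for the fourth, set against B3LYP-D3(BJ)/def2-SVP, ωB97X-D/def2-TZVP//B3LYP-D3(BJ)/def2-SVP raises the barrier, counted from the reactant at its lowest located minimum, by 5.3 kcal/mol, both in electronic energy in the gas phase.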